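On seeing the two structures, the forecaster thought of a cycloaddition in which the two new bonds would form unevenly. The drawn molecules allow a plain description of what has to happen. Partner A is `Cl[C:6]1=[CH:2][CH:9]=[CH:4]C1`, which bears C2, C4, C6 and C9, and partner B is `[CH2:7]=[C:3](Cl)C=O`, which bears C3 and C7. Partner A is a five-membered ring with a chlorine on C6, while C4 carries only a hydrogen. In partner B, C3 carries a chlorine and the aldehyde group, and C7 is a methylene end. C6-C3 forms and C4-C7 forms, so a bicyclic product results. C2-C9 rises to a double bond, and C3-C7 drops to a single bond.

The forecaster reasoned that the aldehyde group would pull electron density out of partner B and that this would make C7 its most electrophilic carbon. It expected C4 to reach toward C7 readily, so that this contact should be the tighter of the two at the saddle point. The other contact would join two substituted carbons, and the forecaster argued that the weaker electronic drive toward C3 should leave that bond much longer. For the barrier, the forecaster thought that the substituents meeting at C6 and C3 and the entropic cost of joining two molecules would push it up. It also reasoned that the chlorine on C3 should help the empty orbital of partner B, and that this would partly offset a mild deactivation of partner A by its own chlorine. The forecaster concluded that long forming bonds and a limited distortion of partner A should place the saddle point early on the way to the product.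

The optimised saddle point is an endo, s-cis arrangement in which the reacting atoms form a ring of six atoms. For the contact between the two substituted carbons, the geometry shows a C6-C3 distance of 2.80 Å at the transition state. The forecast of 2.68 Å for C6-C3 is 0.12 Å shorter than the calculated value and counts as a hit. By the product end this contact has become a C6-C3 distance of 1.58 Å at the product end of the path. At the unsubstituted terminus of partner A, the same saddle-point structure has a C4-C7 distance of 1.99 Å at the transition state. On this second length, the forecast of 2.12 Å for C4-C7 is 0.13 Å longer than the calculated value and counts as a hit.

Lengths alone leave open how much bonding each contact carries, and a population analysis addresses that; the charges are IAO charges and the bond orders are of Wiberg's kind, in the IAO basis, at B3LYP-D3(BJ)/def2-SVP. Within that analysis, C6-C3 has covered 13% of the way to its product bond order at the transition state, and C4-C7 has covered 50% of the way to its product bond order. The electron count of the two fragments is also available: partner A has given up 0.20 e of charge at the transition state. The calculation also finds that on average the two forming bonds stand at 32% of their change in bond order at the transition state. As to where the saddle point lies on the path, the blind forecast that the transition state would be early holds: the transition state is early.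

What remains is the height of the climb, and a convention has to be fixed for it: unless something else is named, an energy here is a free energy (low modes after Grimme, 1 atm) at ωB97M-V/def2-TZVP on geometries from B3LYP-D3(BJ)/def2-SVP in the gas phase, and a barrier is counted from the separated molecules. A decomposition of the electronic energy is available for the saddle point. Bending the ring component costs 11.9 kcal/mol of electronic energy to distort partner A into its transition-state shape at B3LYP-D3(BJ)/def2-SVP in the gas phase. The corresponding cost on the other side is 10.3 kcal/mol of electronic energy to distort partner B into its transition-state shape at B3LYP-D3(BJ)/def2-SVP in the gas phase. Against these stands an electronic interaction energy of -19.3 kcal/mol between the two distorted partners at the transition state at B3LYP-D3(BJ)/def2-SVP in the gas phase. For the overall change the calculation yields a reaction energy in free energy (low modes after Grimme, 1 atm) between the separate, relaxed molecules of the two sides at ωB97M-V/def2-TZVP//B3LYP-D3(BJ)/def2-SVP in the gas phase that comes to -11.8 kcal/mol. The climb itself comes out as a 26.6 kcal/mol barrier in free energy (low modes after Grimme, 1 atm) above the separated molecules at ωB97M-V/def2-TZVP//B3LYP-D3(BJ)/def2-SVP in the gas phase. The blind forecast of 26.0 kcal/mol for the barrier in free energy (low modes after Grimme, 1 atm) above the separated molecules at ωB97M-V/def2-TZVP//B3LYP-D3(BJ)/def2-SVP in the gas phase lies 0.6 kcal/mol under the calculated value and counts as a hit.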